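In `OC[C@@H]1SC[C@@H](O1)On1c2[n:2]cnc(c2nc1)OC.c1([CH2:7][Br:4])ccc(cc1)F>>[C@@H]1(On2cnc3c2[n+:2]([CH2:7]c2ccc(F)cc2)cnc3OC)O[C@H](CO)SC1.[Br-:4]`, N2 is a ring nitrogen of the substrate with two carbon neighbours and no hydrogen: one neighbour is the ring carbon that carries a hydrogen and lies between two ring nitrogens, the other is a fusion carbon. The substrate has two fused rings, one six-membered and one five-membered. On the other side, C7 is a methylene carbon that bears Br4 and a phenyl ring with fluorine in the para position. Between the drawn sides, N2-C7 forms and C7-Br4 breaks; in the products N2 carries a formal positive charge and Br4 is bromide. The step is a displacement of halide from an alkyl halide by the ring nitrogen of a pyridine-type heteroarene. How high is the barrier of this step? In which kind of energy is it quoted, and from where is it counted?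

Throughout, the scale is gas-phase electronic energy, from the separated molecules, except where stated. The origin of energies and coordinates is OrbMol v2 (a neural network potential). This step has a barrier that comes to 25.0 kcal/mol in electronic energy above the separated molecules. The next kind of energy to place for this saddle point is free energy. In the treatment of low modes after Grimme, each vibration's entropy lies between that of a harmonic oscillator and that of a free rotor, the softer the vibration the closer to the rotor, while zero-point energy and enthalpy stay harmonic. In this kind of energy the step has a barrier that comes to 39.1 kcal/mol in free energy (298 K and 1 atm, Grimme's treatment of low modes) above the isolated molecules. Free energy instead of electronic energy lifts the barrier from the separate molecules by 14.1 kcal/mol. The barrier belongs to a single starting conformer.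

A second choice remains: where does the count begin for two partners? The same saddle point carries a barrier that comes to 26.8 kcal/mol in electronic energy above the complex of both partners. From the two partners' complex the electronic barrier is 1.8 kcal/mol higher than from the isolated molecules. In free energy, this zero yields a barrier that comes to 27.4 kcal/mol in free energy above the two partners' complex. The potential was trained to match ωB97M-V with def2-TZVPD.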